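Here is today's problem. You are given the step `N[CH:7]1[CH:5](O)[CH:2]=[C:4]1N>>N/[CH:7]=[C:4](N)\[CH:2]=[CH:5]/O`, in which a ring of four carbons opens to a chain. On the convention for the answer: the level is B3LYP-D3/TZVP in the gas phase and the energies are given in electronic energy, unless something else is named; a barrier is counted from the reactant as the data set optimised it on its own. The energies are the RGD1 data set's own, at B3LYP-D3/TZVP; the set assigned the saddle point to this reaction with a trained classifier and reports no path followed from it at a DFT level; bond orders and charges are ours, at B3LYP-D3(BJ)/def2-SVP on the data set's geometries. The data set lists this step in the opposite direction: the side told here as the reactant is the one that it lists as the product, and the barrier told here is counted from the data set's own energies of the saddle point and of that side. You are asked how high the barrier is and what C5-C7 measures at the transition state.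

Now the solution, and you begin with the drawing, as always. What is bonded to what in the reactant `N[CH:7]1[CH:5](O)[CH:2]=[C:4]1N`? The ring holds four carbons: C7, C5, C2 and C4. C7 carries an amino group and a hydrogen, C5 carries a hydroxyl group and a hydrogen, C2 carries a hydrogen alone, and C4 carries the second amino group. The one double bond of the ring lies between C2 and C4. Opposite to it lies the single bond between C5 and C7, which joins the two saturated carbons.

Look at the product `N/[CH:7]=[C:4](N)\[CH:2]=[CH:5]/O` next. There is no ring there. What has changed? C5-C7 breaks. C4-C7 rises to a double bond, C5-C2 rises to a double bond, and C4-C2 drops to a single bond. So one ring bond is lost and the three others exchange their single and double character, which leaves a chain of four carbons with two double bonds. All four changing bonds lie in the ring itself, so the reacting atoms at the transition state form a ring of four atoms.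

That leaves you with questions which no drawing answers. How open is the ring at the saddle point? Before you read any bond order, note what the word means here: charges are IAO charges and bond orders are Wiberg bond orders in the IAO basis, at B3LYP-D3(BJ)/def2-SVP on the data set's geometries. For the breaking bond the calculation gives C5-C7 measuring 2.31 Å at the transition state and C5-C7 with a bond order of 0.46. How large a share of its change is that? By the calculation, C5-C7 has made 55% of its change in bond order.

And the three bonds that stay? At the same saddle point the calculation finds C4-C7 with a bond order of 1.23, C4-C2 with a bond order of 1.44 and C5-C2 with a bond order of 1.31. Where does that place the saddle point between the two sides? The verdict of the calculation is that the saddle point is central.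

Does charge build up on the two carbons that part? The calculation puts a charge of -0.10 e on C7 at the transition state and a charge of 0.07 e on C5.

Now the energies. How high is the climb? For the ring opening the calculation gives a barrier in electronic energy at B3LYP-D3/TZVP in the gas phase (above the reactant as the data set optimised it on its own) that comes to 44.3 kcal/mol. Where does the open chain stand against the ring? The calculation gives a -6.3 kcal/mol reaction energy in electronic energy at B3LYP-D3/TZVP in the gas phase (between the molecules of the two sides, each as the data set optimised it on its own). And what does the way back cost? For the closure of the chain to the ring it gives a reverse barrier in electronic energy at B3LYP-D3/TZVP in the gas phase (above the product as the data set optimised it on its own) that comes to 50.6 kcal/mol.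

Answer: a barrier of 44.3 kcal/mol in electronic energy at B3LYP-D3/TZVP in the gas phase (above the reactant as the data set optimised it on its own); C5-C7 at 2.31 Å at the transition state.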